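The frontier orbital energies of the two molecules are the place to begin in this reaction: `COC[N:4]=[N+:7]=[N-:3].C[C:5](CO)=[CH2:6]>>COC[N:4]1[N:7]=[N:3][C@@:5](C)(CO)[CH2:6]1`. The step drawn here, read from left to right, is a 1,3-dipolar cycloaddition of an azide to an alkene. Partner A is `COC[N:4]=[N+:7]=[N-:3]`, which bears N3, N4 and N7, and partner B is `[CH2:6]=[C:5](C)CO`, which bears C5 and C6. Partner A carries a methoxymethyl group on N4, with N7 in the middle of the three nitrogen atoms and N3 at the free end. Partner B carries a methyl group and a hydroxymethyl group on C5, and C6 is a methylene end. Partner A has the HOMO of partner A at -7.3 eV at B3LYP-D3(BJ)/def2-SVP and the LUMO of partner A at -0.8 eV at B3LYP-D3(BJ)/def2-SVP. Partner B has the HOMO of partner B at -7.0 eV at B3LYP-D3(BJ)/def2-SVP and the LUMO of partner B at 0.1 eV at B3LYP-D3(BJ)/def2-SVP. Which occupied orbital lies closer to the empty orbital of the other molecule? The gap from the HOMO of partner B to the LUMO of partner A at B3LYP-D3(BJ)/def2-SVP, 6.2 eV, is smaller than the gap from the HOMO of partner A to the LUMO of partner B at B3LYP-D3(BJ)/def2-SVP, 7.5 eV.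

Two bonds have to form, N4-C6 and N3-C5, and they close a ring of five atoms in the product. C6-C5 drops to a single bond, and N4-N7 drops to a single bond too, while N7-N3 is drawn double on both sides of the arrow. The substituted carbon C5 goes to N3, and the methylene end C6 goes to N4. How long are the new bonds at the transition state, and how far has each come? The optimised saddle point has 2.16 Å for N4-C6 and 2.19 Å for N3-C5 at the transition state. In the product the same bonds stand at N4-C6 at 1.46 Å at the product end of the path and N3-C5 at 1.50 Å. For what comes next, bond orders are Wiberg bond orders in the IAO basis, at B3LYP-D3(BJ)/def2-SVP. The bond order of N4-C6 at the transition state, 0.33, and that of N3-C5, 0.33, are about the same. The bonds already present in the reactants stand at N4-N7 with a bond order of 1.43 at the transition state, C6-C5 with a bond order of 1.53 and N7-N3 with a bond order of 2.07. Where does this place the saddle point between reactants and product? The two forming bonds have made 34% of their change in bond order on average, and the transition state is early. Along the path the bonds change in one stage.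

For the energies that come next, unless something else is named, barriers are counted from the separated molecules and given in electronic energy, in the gas phase, at ωB97X-D/def2-TZVP//B3LYP-D3(BJ)/def2-SVP. What does it cost to bend each partner into its shape at the saddle point? The electronic distortion energy of partner A at B3LYP-D3(BJ)/def2-SVP in the gas phase, 22.0 kcal/mol, is larger than that of partner B, 8.0 kcal/mol. Against that cost stands an electronic interaction energy of -17.8 kcal/mol between the two distorted partners at the transition state at B3LYP-D3(BJ)/def2-SVP in the gas phase. The 22.0 kcal/mol of electronic energy to distort partner A, the 8.0 kcal/mol of electronic energy to distort partner B and the electronic interaction energy of -17.8 kcal/mol between them add up to the barrier of 12.2 kcal/mol in electronic energy above the separated molecules at B3LYP-D3(BJ)/def2-SVP in the gas phase. How high is the barrier? In the calculation, level after level on the same structures (the saddle point and the minima on both sides, from B3LYP-D3(BJ)/def2-SVP), the barrier in electronic energy above the separated molecules in the gas phase reads 12.2 kcal/mol at B3LYP-D3(BJ)/def2-SVP, 11.5 kcal/mol at B3LYP-D3(BJ)/6-31G(d), 18.8 kcal/mol at M06-2X/6-311+G(d,p), 20.0 kcal/mol at ωB97M-V/def2-TZVP and 21.9 kcal/mol at ωB97X-D/def2-TZVP. Where does the step end? The calculation arrives at a reaction energy of -33.5 kcal/mol in electronic energy between the separate, relaxed molecules of the two sides at ωB97X-D/def2-TZVP//B3LYP-D3(BJ)/def2-SVP in the gas phase.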